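As drawn, the reactant `C[O:6][C:7](=O)/[N:2]=[N:9]/N` carries a methoxy group whose oxygen is O6, bonded to the carbonyl carbon C7. C7 in turn is bonded to N2, and N2 is doubly bonded to N9, the nitrogen that bears the amino group. The product `C[O:6][N:9](N)[N:2]=[C:7]=O` has the methoxy oxygen on N9, and C7 stands in a cumulated unit between N2 and the carbonyl oxygen. Reading one structure against the other, N9-O6 forms and O6-C7 breaks. N9-N2 drops to a single bond, and N2-C7 rises to a double bond. The four atoms O6, C7, N2 and N9 are joined in a chain in the reactant, so the shift of the methoxy group closes them into a ring of four atoms at the transition state.

What would one anticipate from these structures alone? The forecaster pictured the oxygen bridging the carbon that it leaves and the nitrogen that it approaches. It reasoned that such a four-centre migration should be costly, since the oxygen would have to reach N9 with a lone pair while still partly tied to C7. The forecaster judged the departing side to be the easier one, because the carbonyl oxygen could take up electron density and the cumulated fragment would be stable. The arriving side was thought to be the poorer one, since a weak nitrogen-oxygen single bond would replace a strong ester bond. The forecaster concluded that the step should run uphill and that the transition state should therefore be late. It expected the cleavage at C7 to come before the bond making at N9. The forecaster assumed a direct connection of reactant and product, so that the path would run in one stage. The barrier was expected to be set by the four-centre geometry and the thermodynamic penalty.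

Two conventions are needed for the walk along the computed path. On energies, unless something else is named, an energy here is an electronic energy at B3LYP-D3(BJ)/def2-SVP in the gas phase, and a barrier is counted from the minimum at the reactant end of the path. On the electronic descriptors, the charges are IAO charges and the bond orders are of Wiberg's kind, in the IAO basis.

The place to begin is the start of the stretch, with attention on the distance from the methoxy oxygen to the amino-bearing nitrogen and on the ester bond. 1% into the stretch of the path in which the bonds change, the electronic energy at B3LYP-D3(BJ)/def2-SVP in the gas phase stands at 21.7 kcal/mol above the minimum at the reactant end of the path; N9-O6 is 2.36 Å long (bond order 0.01), O6-C7 is 1.38 Å long (0.97).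

The next thing to look at is the top of the profile, again through the same two contacts of O6. 75% into that stretch the energy stands at 59.9 kcal/mol; N9-O6 is 1.80 Å long (bond order 0.55), O6-C7 is 1.96 Å long (0.30). This point is the saddle point itself: the transition state lies at 75% of the stretch of the path in which the bonds change. On its position, the blind forecast that the transition state would be late holds: judged by how far the bond changes have come, the transition state is late.

The height of the profile follows. The optimised path shows a 59.9 kcal/mol barrier in electronic energy above the minimum at the reactant end of the path at B3LYP-D3(BJ)/def2-SVP in the gas phase. A single-point refinement on the same geometries yields a 64.0 kcal/mol barrier in electronic energy above the minimum at the reactant end of the path at ωB97M-V/def2-TZVP//B3LYP-D3(BJ)/def2-SVP in the gas phase. Regarding that height, the blind forecast of 42.0 kcal/mol for the barrier in electronic energy above the minimum at the reactant end of the path at B3LYP-D3(BJ)/def2-SVP in the gas phase came out 17.9 kcal/mol too low.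

How many stages does the profile have? The blind forecast that the path would run in one stage holds: the path has a single stage.

There remains the sequence of the two events at O6. In the calculation, O6-C7 reaches half of its change at 60% of the stretch of the path in which the bonds change, and N9-O6 reaches half of its change at 68% of that stretch. As to the sequence, the blind forecast that O6-C7 would change before N9-O6 along the path has the numbers leaning in its favour: they put O6-C7 ahead, though not by enough on every measure for a firm call.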